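Start with the bonds that have to be made and broken, named by their labels, in this reaction: `CCC[C:8]#[N+:2][S-:4].CC(=O)[C:1]#[CH:6]>>CCC[c:8]1[n:2][s:4][c:1](C(C)=O)[cH:6]1`. The step drawn here, read from left to right, is a 1,3-dipolar cycloaddition of a nitrile sulfide to an alkyne. Which bonds are new on the product side? There are two, C8-C6 and S4-C1. Which pairs of atoms come apart? None of them do. C8-N2 and C6-C1 are each drawn triple on the left and stand as ring bonds on the right.

Now, what are you looking at on each side? The first reactant, `CCC[C:8]#[N+:2][S-:4]`, is a nitrile sulfide, a chain of C8, N2 and S4. C8 carries a propyl group, N2 bears a formal positive charge, and S4, at the other end of the chain, bears a formal negative charge. The second reactant, `[CH:6]#[C:1]C(C)=O`, is a terminal alkyne. C6 carries a hydrogen, and C1 carries an acetyl group through that group's carbonyl carbon. On the right you have one molecule, `CCC[c:8]1[cH:6][c:1](C(C)=O)[s:4][n:2]1`, an isothiazole. Its five-membered ring holds C8, N2, S4, C1 and C6, and no formal charge is drawn on it. In that ring, S4 has N2 and C1 as neighbours, and C6 stands between C8 and C1.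

A reaction energy is the difference between the separate, relaxed molecules of the two sides; both levels are run on one set of geometries, from B3LYP-D3(BJ)/def2-SVP; the energies are electronic, in the gas phase. This step's reaction energy is -77.0 kcal/mol at B3LYP/def2-SVP and -84.9 kcal/mol at B3LYP-D3(BJ)/def2-SVP: a shift of -7.9 kcal/mol. Within the class, over 396 counted steps, the same change of level shifts the reaction energy by -8.8 kcal/mol in the median, by -10.6 kcal/mol to -7.0 kcal/mol in eight of ten; among those counted, this step lies inside that span. Given a further step of the class, the reaction energy at B3LYP-D3(BJ)/def2-SVP is estimated as the one at B3LYP/def2-SVP less 8.8 kcal/mol; 1.8 kcal/mol is the margin, that span's farthest reach from its median; the margin tells how well the one level can stand in for the other in this class, not how accurate either is. For this step the rule yields -77.0 kcal/mol less 8.8 kcal/mol, that is -85.8 kcal/mol, against -84.9 kcal/mol at B3LYP-D3(BJ)/def2-SVP, 0.9 kcal/mol away, inside the margin.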